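On seeing the structures, the forecaster thought of a cycloaddition in which a five-membered ring with one oxygen supplies four carbons and a substituted alkene supplies two. To fix the names: partner A is `[cH:6]1[cH:8][cH:5]o[cH:7]1`, which bears C5, C6, C7 and C8, and partner B is `[CH2:3]=[C:2](Cl)C(=O)OC`, which bears C2 and C3. As drawn, C2 carries both the chlorine and the ester group, while C3 is a plain methylene end. The new bonds are C5-C3 and C7-C2, and they close a six-membered carbon ring in the product `COC(=O)[C@@]1(Cl)C[C@@H]2C=C[C@H]1O2`.

How would the two ends of the alkene differ? The forecaster reasoned that the methylene end would be the more open one and would bear the larger share of the low-lying empty orbital. It reasoned that the other end would be encumbered by its two substituents, and that these would steady whatever partial radical or cationic character gathered there, though it was partly mistaken in this, since an ester steadies a neighbouring radical or anion but destabilises a cation. The bond to C3 was therefore expected to have the length usual for a forming cycloaddition bond, and the bond to C2 was expected to be considerably longer.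

How high would the barrier be? The forecaster argued that the oxygen-bearing ring would give up a special stabilisation as the new bonds form and would get little in return. It expected a reaction that releases only a small amount of energy, and it expected a barrier of middling height.

How far along would the saddle point lie? The forecaster pictured one bond about midway and the other scarcely started, so it judged that the whole would be central.

Now to the optimised saddle point, which is exo and has the ester carbonyl s-cis to the reacting double bond beside it, with the reacting atoms in a ring of six. It is a true saddle point with a single imaginary frequency of 432i cm-1. The bond at the methylene end comes out as C5-C3 at 1.87 Å at the transition state. The forecast of 2.15 Å for C5-C3 came out 0.28 Å too long.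

What of the bond at the substituted carbon? The same structure has C7-C2 at 2.48 Å. On this distance, the forecast of 2.70 Å for C7-C2 came out 0.22 Å too long.

Where do these bonds end up? The path finishes with C5-C3 at 1.56 Å at the product end of the path and C7-C2 at 1.57 Å.

What does it cost to reach the saddle point? A word on conventions comes before any energy: the level is ωB97M-V/def2-TZVP//B3LYP-D3(BJ)/def2-SVP in the gas phase and the energies are given in electronic energy, unless something else is named; a barrier is counted from the separated molecules. The cost can be split between the two molecules and their contact: the 19.7 kcal/mol of electronic energy to distort partner A, the 14.7 kcal/mol of electronic energy to distort partner B and the electronic interaction energy of -19.9 kcal/mol between them add up to the barrier of 14.5 kcal/mol in electronic energy above the separated molecules at B3LYP-D3(BJ)/def2-SVP in the gas phase.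

How does the height depend on the method used for the energy? With another functional on the same structures, one finds a barrier of 21.0 kcal/mol in electronic energy above the separated molecules at ωB97X-D/def2-TZVP//B3LYP-D3(BJ)/def2-SVP in the gas phase. The reference treatment yields a barrier of 19.2 kcal/mol in electronic energy above the separated molecules at ωB97M-V/def2-TZVP//B3LYP-D3(BJ)/def2-SVP in the gas phase. Regarding that height, the blind forecast of 21.0 kcal/mol for the barrier in electronic energy above the separated molecules at ωB97M-V/def2-TZVP//B3LYP-D3(BJ)/def2-SVP in the gas phase came out 1.8 kcal/mol too high, which counts as a hit.

What does the reaction return overall? The calculation finds a reaction energy in electronic energy between the separate, relaxed molecules of the two sides at ωB97M-V/def2-TZVP//B3LYP-D3(BJ)/def2-SVP in the gas phase that comes to -14.2 kcal/mol.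

How far have the bonds come at the top? The measures need a definition: the charges are IAO charges and the bond orders are of Wiberg's kind, in the IAO basis, at B3LYP-D3(BJ)/def2-SVP. Bond by bond, C5-C3 has covered 61% of the way to its product bond order at the transition state, and C7-C2 has covered 27% of the way to its product bond order. Over both, the two forming bonds have made 44% of their change in bond order on average. For the position along the path, the blind forecast that the transition state would be central holds: the transition state is central.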